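Groups at the reacting atoms, read off `C=C/[CH:8]=[N+:6](/C)[CH2-:9].CS[C:2]#[CH:5]>>C=C[C@@H:8]1[N:6](C)[CH2:9][CH:5]=[C:2]1SC`: C8 carries a vinyl group and one hydrogen, C9 two hydrogens, C2 a methylthio group, C5 one hydrogen.

As drawn, from left to right, this step is a 1,3-dipolar cycloaddition of an azomethine ylide to an alkyne.

On the left, `C=C/[CH:8]=[N+:6](\[CH2-:9])C` is the ylide: C8 is double-bonded to N6, N6 carries a methyl group and the formal plus charge, and C9, joined to N6 by a single bond, carries the formal minus charge. The other molecule, `[CH:5]#[C:2]SC`, is the alkyne, with C2-C5 as its triple bond and C5 as its terminal carbon. On the right stands one molecule, `C=C[C@H:8]1[C:2](SC)=[CH:5][CH2:9][N:6]1C`, a ring of five atoms running C8, N6, C9, C5, C2, with no formal charges as drawn. The new bonds are C8-C2 and C9-C5. No bond is lost between any pair of atoms: C8-N6 drops to a single bond, and C2-C5 is a double bond in the ring. C8 now holds four different partners, hydrogen, the vinyl group, N6 and C2, and is drawn as a stereocentre. N6 has three carbon neighbours: C8, C9 and the methyl carbon.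

Each reaction energy is taken between the separate, relaxed molecules of the two sides; both levels are run on one set of geometries, from B3LYP-D3(BJ)/def2-SVP; electronic energies in the gas phase are used throughout. From B3LYP-D3(BJ)/def2-SVP to ωB97M-V/def2-TZVP this step's reaction energy goes from -80.3 kcal/mol to -84.7 kcal/mol; the shift is -4.4 kcal/mol. In this class, with 482 steps counted, shifts run from -5.5 kcal/mol to -1.4 kcal/mol in eight cases of ten, with a median of -3.8 kcal/mol; this step is among those counted and lies inside that span. For a further step of this class, its reaction energy at B3LYP-D3(BJ)/def2-SVP less 3.8 kcal/mol stands for the one at ωB97M-V/def2-TZVP, allowing 2.4 kcal/mol, that span's farthest reach from its median; the margin tells how well the one level can stand in for the other in this class, not how accurate either is. On this step: -80.3 kcal/mol less 3.8 kcal/mol gives -84.1 kcal/mol; the value computed at ωB97M-V/def2-TZVP is -84.7 kcal/mol; the difference, 0.6 kcal/mol, is inside the margin.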